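In `[CH3:1][OH:9].Clc1cccc([N:6]=[CH2:5])c1>>[CH2:1]=[O:9].Clc1cccc([NH:6][CH3:5])c1`, the bonds to be made are H1-C5 and H9-N6, and the bonds to be broken are H1-C1 and O9-H9. As drawn, from left to right, this step is an uncatalysed transfer of two hydrogens from an alcohol to an imine. The alcohol is methanol, `[CH3:1][OH:9]`: C1 carries O9 and three hydrogens, one of them H1, and O9 carries H9. The imine, `[CH2:5]=[N:6]c1cccc(Cl)c1`, has a terminal methylene carbon, C5, doubly bonded to N6. C5 bears two hydrogens and no other substituent. N6 bears a benzene ring, and that six-membered ring carries a chlorine atom meta to the nitrogen. C1-O9 rises to a double bond, and C5-N6 drops to a single bond. The products are formaldehyde, `[CH2:1]=[O:9]`, with two hydrogens left on C1, and the secondary amine `[CH3:5][NH:6]c1cccc(Cl)c1`, with a methyl carbon at C5 and the former H9 on N6. Barriers from the separated molecules, in electronic energy, in the gas phase, on geometries optimised at B3LYP-D3(BJ)/def2-SVP. This step's barrier reads 17.1 kcal/mol at B3LYP-D3(BJ)/def2-SVP and 28.8 kcal/mol at ωB97M-V/def2-TZVP, a move by +11.7 kcal/mol. For that change the class's median is +10.8 kcal/mol over 92 steps computed alike; eight of ten lie between +10.2 kcal/mol and +11.9 kcal/mol; this step lies inside that span. Take the barrier at B3LYP-D3(BJ)/def2-SVP of a next step computed alike and add the median of its class; the barrier at ωB97M-V/def2-TZVP should lie within 1.1 kcal/mol of that: the sum lay that near in eight of ten or more of the steps counted. With nothing added this step's barriers at B3LYP-D3(BJ)/def2-SVP and at ωB97M-V/def2-TZVP lie 11.7 kcal/mol apart; with the median added the sum reads 27.9 kcal/mol and misses by 0.9 kcal/mol: within the allowance. This step belongs to the 92 steps counted.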